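The forecaster's first thought on seeing `COC(=O)[C:1](S(C)(=O)=O)=[N+:6]=[N-:9].FC(F)(F)[C:8]#[CH:4]>>COC(=O)[C@@:1]1(S(C)(=O)=O)[N:6]=[N:9][C:8](C(F)(F)F)=[CH:4]1` went to the diazo carbon C1 and the two groups it bears.

The step drawn here, read from left to right, is a 1,3-dipolar cycloaddition of a diazo compound to an alkyne. Partner A is `COC(=O)[C:1](=[N+:6]=[N-:9])S(C)(=O)=O`, which bears C1, N6 and N9, and partner B is `[CH:4]#[C:8]C(F)(F)F`, which bears C4 and C8.

What do the drawn structures fix? C1 carries the ester group and the methylsulfonyl group. C8 carries the trifluoromethyl group, and C4 carries a hydrogen. Two bonds form, C1-C4 and N9-C8, and the triple bond C4-C8 is drawn double in the product, while the double bond C1-N6 is drawn single. The product is a ring of five atoms.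

How hard should the step be? The forecaster reasoned that the ester and the sulfonyl group would pull electron density out of the diazo system. It reasoned that the trifluoromethyl group would make the alkyne electron-poor as well. The forecaster inferred that neither partner would be a strong donor for the other, and it expected no polarized pairing to speed the step. It reasoned that the barrier would come from plain overlap at the dipole ends, and that the entropy lost on leaving the complex would add to it.

What should the forming bonds look like at the transition state? The forecaster expected C1-C4 to be the shorter one, since the diazo carbon should be the more polarizable end. It reasoned that N9-C8 would be the longer one, since C8 would be held back by its trifluoromethyl group.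

Where should the transition state lie on the path? The forecaster argued that an exothermic step with a real barrier should pass its saddle point before the midpoint, and it concluded that the transition state would be early.

Now the calculation. Here the level is ωB97M-V/def2-TZVP//B3LYP-D3(BJ)/def2-SVP in the gas phase, energies are told in free energy (low modes after Grimme, 1 M) and a barrier is measured from the complex of the two partners, save where something else is named.

Where do the frontier orbitals lie? The calculation places the HOMO of partner A at -7.5 eV at B3LYP-D3(BJ)/def2-SVP and the LUMO of partner A at -2.7 eV at B3LYP-D3(BJ)/def2-SVP. Next to these stand the HOMO of partner B at -8.9 eV at B3LYP-D3(BJ)/def2-SVP and the LUMO of partner B at -0.3 eV at B3LYP-D3(BJ)/def2-SVP. The gap from the HOMO of partner A to the LUMO of partner B at B3LYP-D3(BJ)/def2-SVP, 7.1 eV, is larger than the gap from the HOMO of partner B to the LUMO of partner A at B3LYP-D3(BJ)/def2-SVP, 6.2 eV.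

What does the climb cost? The cost of reaching the saddle point splits into distortion of each partner and the interaction between them. The 19.8 kcal/mol of electronic energy to distort partner A, the 9.8 kcal/mol of electronic energy to distort partner B and the electronic interaction energy of -16.2 kcal/mol between them add up to the barrier of 13.4 kcal/mol in electronic energy above the separated molecules at B3LYP-D3(BJ)/def2-SVP in the gas phase. For the step itself, the calculation arrives at a 25.1 kcal/mol barrier at ωB97M-V/def2-TZVP//B3LYP-D3(BJ)/def2-SVP in the gas phase, in free energy (low modes after Grimme, 1 M), above the complex of the two partners. The blind forecast of 24.5 kcal/mol for the barrier in free energy (low modes after Grimme, 1 M) above the complex of the two partners at ωB97M-V/def2-TZVP//B3LYP-D3(BJ)/def2-SVP in the gas phase turned out 0.6 kcal/mol too low, which counts as a hit.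

What lies beyond the saddle point? The path runs in one stage, and at its end stands a reaction energy of -36.3 kcal/mol at ωB97M-V/def2-TZVP//B3LYP-D3(BJ)/def2-SVP in the gas phase, in free energy (low modes after Grimme, 1 M), between the minima at the two ends of the path.

How long are the two forming bonds at the saddle point? The optimised structure has a C1-C4 distance of 2.19 Å at the transition state. The forecast of 2.25 Å for C1-C4 turned out 0.06 Å too long, which counts as a hit. The other forming bond stands at an N9-C8 distance of 2.27 Å. The forecast of 2.45 Å for N9-C8 turned out 0.18 Å too long. The finished ring has a C1-C4 distance of 1.48 Å at the product end of the path and an N9-C8 distance of 1.42 Å.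

How much charge has moved between the partners? Bond orders are Wiberg bond orders in the IAO basis and charges are IAO charges, at B3LYP-D3(BJ)/def2-SVP. Partner A has given up 0.11 e of charge at the transition state, and partner B has taken up 0.11 e of charge at the transition state. On the diazo side, the path starts with C1 with a charge of -0.38 e at the reactant end of the path and reaches C1 with a charge of -0.25 e at the transition state. At the alkyne end it holds C4 with a charge of -0.12 e at the reactant end of the path and C4 with a charge of -0.18 e at the transition state.

How far has the step come at the saddle point? The two forming bonds carry a C1-C4 bond order of 0.33 and an N9-C8 bond order of 0.26. The bonds inside the partners stand at a C4-C8 bond order of 2.52 and an N6-N9 bond order of 2.33. C1-C4 has made 31% of its change in bond order, and N9-C8 has made 24% of its change in bond order. On average the two forming bonds stand at 27% of their change in bond order. The blind forecast that the transition state would be early holds: the saddle point is early.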